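`CCC(=O)[C:3]1=[C:8](C(=O)OC)[C@@H:7]2O[C@H:4]1[CH:2]=[CH:5]2`

C7-C5 and C4-C2 are the bonds at stake in the step as drawn, `CCC(=O)[C:3]1=[C:8](C(=O)OC)[C@@H:7]2O[C@H:4]1[CH:2]=[CH:5]2>>CCC(=O)[c:3]1[c:8](C(=O)OC)[cH:7]o[cH:4]1.[CH:5]#[CH:2]`. The step drawn here, read from left to right, is a retro-Diels-Alder loss of an alkyne from a 7-oxanorbornadiene to a furan. The reactant is a bicyclic ether: a six-membered carbocycle with two carbon-carbon double bonds, spanned by a bridge of one oxygen atom. The bridgehead carbons are C7 and C4, and each carries one hydrogen. One double bond, C2-C5, has a single hydrogen on each of its carbons. The other, C8-C3, carries both substituents: a propanoyl group on C3 and a methyl ester group on C8, each attached through its carbonyl carbon. C7-C5 joins one bridgehead to the unsubstituted double bond, and C4-C2 joins the other bridgehead to it. Both of these bonds break, and no pair of atoms that stood apart in the reactant becomes bonded. The product side holds two molecules. One is the furan, a five-membered ring of four carbons and one oxygen, whose ring oxygen is the former bridge. The other is ethyne, built from C5 and C2 and their two hydrogens. C2-C5 rises from a double to a triple bond. In the furan as drawn, C8-C3 drops to a single bond, C7-C8 rises to a double bond, and C3-C4 rises to a double bond. A single level serves throughout, B3LYP-D3(BJ)/def2-SVP in the gas phase, for geometries and harmonic frequencies too; each reaction energy is the difference between the separate, relaxed molecules of the two sides: what the product side has, less what the reactant side has; the class is one in which one molecule becomes two. The electronic reaction energy of this step, 16.7 kcal/mol, becomes 12.6 kcal/mol with zero-point energy: the correction amounts to -4.1 kcal/mol. The correction is a change in zero-point energy, the energy that every vibration keeps even at absolute zero: one molecule ends as two, so some vibrations have turned into free motion, and the product side holds less zero-point energy. For the 8,144 computed steps of whatever class in which one molecule becomes two, the largest with 24 non-hydrogen atoms, the middle one of the corrections is -3.8 kcal/mol; four in five stay between -5.0 kcal/mol and -2.4 kcal/mol; without a class to go by, the estimate is the electronic reaction energy less 3.8 kcal/mol, give or take 1.4 kcal/mol. The 242 steps counted for this class have their median correction at -3.8 kcal/mol, and four in five of the corrections lie between -4.4 kcal/mol and -3.0 kcal/mol; this step's own correction lies inside that range. To estimate the reaction energy with zero-point energy of a further step of this class, take 3.8 kcal/mol off its electronic reaction energy and allow 0.8 kcal/mol (how far that range reaches from its median); the two margins come from how far the corrections scatter; the error of the level itself is in neither. On this step, by the count of molecules alone, 16.7 kcal/mol less 3.8 kcal/mol gives 12.9 kcal/mol, 0.3 kcal/mol from the computed 12.6 kcal/mol: inside the count's margin of 1.4 kcal/mol. By the class's rule the estimate is 16.7 kcal/mol less 3.8 kcal/mol, or 12.9 kcal/mol: a gap of 0.3 kcal/mol to the computed 12.6 kcal/mol, inside that rule's margin of 0.8 kcal/mol; of the two rules neither lands nearer.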